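`CC(=O)Oc1cc[n:1]cc1.C[C:8](=[O:4])[O:9][OH:7]`

Which bonds have to be made and which have to be broken among N1, O7, O9, H7 and O4? You can read that from the reaction as drawn: `CC(=O)Oc1cc[n:1]cc1.C[C:8](=[O:4])[O:9][OH:7]>>CC(=O)Oc1cc[n+:1]([O-:7])cc1.C[C:8]([OH:4])=[O:9]`. The step drawn here, read from left to right, is an oxidation of a pyridine at nitrogen to its N-oxide by a peracid. What are you looking at on the left? One molecule is an acetate ester of a hydroxypyridine, with a six-membered ring that holds one nitrogen. The ester oxygen sits on the ring carbon opposite that nitrogen. The nitrogen is N1: as drawn, it has two ring carbons as neighbours, carries no hydrogen and has no formal charge. The other molecule is peracetic acid. Its C8 bears a methyl group, a double bond to O4 and a single bond to O9; O9 is joined to O7, and O7 carries H7. What stands on the right? One product is the N-oxide of the same ester, with a formal plus charge on N1 and a formal minus charge on O7. The other product is acetic acid. Where does O7 go? It passes from O9 to N1: O7-O9 is lost and N1-O7 is a new bond. And H7? It passes from O7 to O4: O7-H7 breaks and H7-O4 forms. What happens at C8? C8-O9 rises to a double bond and C8-O4 drops to a single bond. O9 is now the carbonyl oxygen of acetic acid, and O4 is its hydroxyl oxygen, carrying the former H7. The energies are electronic, in the gas phase; a reaction energy is the difference between the separate, relaxed molecules of the two sides; the geometries come from B3LYP-D3(BJ)/def2-SVP and stay the same at both levels. The reaction energy of this step is -24.2 kcal/mol at B3LYP-D3(BJ)/def2-SVP, -19.8 kcal/mol at ωB97M-V/def2-TZVP; the shift is +4.4 kcal/mol. Within the class, over 58 counted steps, the median shift is +4.1 kcal/mol and eight of ten fall between +3.8 kcal/mol and +5.0 kcal/mol; this step is among those counted and lies inside that span. For a further step of this class, the reaction energy at ωB97M-V/def2-TZVP is estimated as the one at B3LYP-D3(BJ)/def2-SVP plus 4.1 kcal/mol; the margin is 0.9 kcal/mol, that span's farthest reach from its median; such a margin covers the move from one level to the other and says nothing of the error left at the second. On this step: -24.2 kcal/mol plus 4.1 kcal/mol gives -20.1 kcal/mol, against -19.8 kcal/mol at ωB97M-V/def2-TZVP; the difference, 0.3 kcal/mol, is inside the margin.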